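`CC(=O)[CH:5]=[N+:9]=[N-:6].C[C:3](C1CCC1)=[CH2:4]`

We begin with the ring of five atoms in which the bonds change: C5, N9, N6, C4 and C3. Let us write the whole step on the board as `CC(=O)[CH:5]=[N+:9]=[N-:6].C[C:3](C1CCC1)=[CH2:4]>>CC(=O)[C@H:5]1[N:9]=[N:6][CH2:4][C@@:3]1(C)C1CCC1`. The step drawn here, read from left to right, is a 1,3-dipolar cycloaddition of a diazo compound to an alkene.

Now we read the left side atom by atom. In the diazo compound, C5 carries one hydrogen and the acetyl group, and it is joined to N9, which in turn is joined to N6. N9 bears a formal positive charge, N6 bears a formal negative charge, and N6 is the terminal atom of the chain. In the alkene, C3 carries a methyl group and a cyclobutyl ring, and C4 is a methylene end. On the right the two molecules have become one. Two bonds form, C5-C3 and N6-C4. C3-C4 drops to a single bond, and C5-N9 drops to a single bond as well. N9 and N6 stay joined, and the drawing carries no formal charges on them.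

What is open lies along the path, so we follow it from the reactant end. For what comes next, unless the sentence names something else, read every energy as electronic energy at B3LYP-D3(BJ)/def2-SVP in the gas phase and every barrier as measured from the complex of the two partners. Also, by bond order is meant the Wiberg bond order in the IAO basis.

We put our eye on the two pairs of atoms, C5 with C3 and N6 with C4. 2% into the stretch of the path in which the bonds change, the electronic energy at B3LYP-D3(BJ)/def2-SVP in the gas phase stands at 13.0 kcal/mol above the complex of the two partners; C5-C3 is 2.69 Å long (bond order 0.05), N6-C4 is 2.53 Å long (0.06).

Where does the transition state lie? 43% of the stretch of the path in which the bonds change lies before the transition state.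

How high is that saddle point? We read off a 24.1 kcal/mol barrier above the complex of the two partners, in electronic energy at B3LYP-D3(BJ)/def2-SVP in the gas phase, alongside a 27.3 kcal/mol barrier above the complex of the two partners, in electronic energy at ωB97M-V/def2-TZVP//B3LYP-D3(BJ)/def2-SVP in the gas phase.

How far have the two forming bonds come at the transition state? The two forming bonds have made 37% of their change in bond order at the transition state, on average: by that measure (under 40% early, over 60% late) it is early; where it lies on the way, in per cent of the stretch, is another measure.

The carbonyl group on C5 stands s-trans there, its oxygen on the side of its bond to C5 away from the double bond C5-N9. Along the path the bonds change in one stage.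

Now we return to C5 with C3 and N6 with C4, beyond the saddle point. 73% into the stretch of the path in which the bonds change, the electronic energy at B3LYP-D3(BJ)/def2-SVP in the gas phase stands at 12.8 kcal/mol above the complex of the two partners; C5-C3 is 1.97 Å long (bond order 0.70), N6-C4 is 1.82 Å long (0.77).

At 73% of that stretch the path is not yet at its end: the energy there lies 30.0 kcal/mol above the minimum at the product end of the path. The calculation gives a reaction energy that comes to -17.2 kcal/mol between the minima at the two ends of the path, in electronic energy at B3LYP-D3(BJ)/def2-SVP in the gas phase. This step's reaction energy is better taken from ωB97M-V/def2-TZVP, which on the same geometries gives -24.7 kcal/mol.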